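I start with the drawing: `CCOC(=O)[CH2:7][C:8](C)(C)[S@:9](C)=[O:2]>>CCOC(=O)[CH:7]=[C:8](C)C.C[S:9][OH:2]`. C7 carries the ester group and the hydrogen H7. C8 stands next to it and carries two methyl groups and the sulfur S9. S9 carries a methyl group and the oxygen O2, drawn double-bonded. That oxygen is the atom that receives H7. I commit to the bond changes now. The H7-O2 bond forms. H7-C7 breaks. C8-S9 breaks. C7-C8 rises to a double bond, and S9-O2 drops to a single bond. Two molecules stand on the right: the ester with its new double bond, and a second molecule in which S9 holds its methyl group and O2, with the former H7 on O2. As drawn, from left to right, this step is a sulfoxide syn elimination.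

The forecaster reasoned that H7 should be acidic on a carbon beside the ester group. It reasoned that C7 could take on partial negative character with the ester carbonyl conjugating to it. The forecaster thought that the two methyl groups would stabilize partial positive character at C8. The forecaster judged the exchange of two broken bonds for one oxygen-hydrogen bond and a pi bond to be intrinsically costly. The forecaster expected a barrier well below that of a plain alkyl sulfoxide. The forecaster expected a reaction mildly uphill in electronic energy because two molecules with one fewer sigma bond would come from one.

The drawing takes me no further. I need energies now. I fix the terms: unless something else is named, an energy here is an electronic energy at ωB97M-V/def2-TZVP on geometries from B3LYP-D3(BJ)/def2-SVP in the gas phase and a barrier is counted from the reactant at its lowest located minimum. I ask how high the saddle point stands. The calculation gives a barrier of 25.8 kcal/mol at ωB97M-V/def2-TZVP//B3LYP-D3(BJ)/def2-SVP in the gas phase, in electronic energy, above the reactant at its lowest located minimum. The blind forecast of 23.0 kcal/mol for the barrier in electronic energy above the reactant at its lowest located minimum at ωB97M-V/def2-TZVP//B3LYP-D3(BJ)/def2-SVP in the gas phase lies 2.8 kcal/mol under the calculated value.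

Does that figure depend on the method? I keep the structures and change the method. Level after level on the same structures (the saddle point and the minima on both sides, from B3LYP-D3(BJ)/def2-SVP), the barrier in electronic energy above the reactant at its lowest located minimum in the gas phase reads 16.3 kcal/mol at B3LYP-D3(BJ)/def2-SVP, 21.7 kcal/mol at B3LYP-D3(BJ)/def2-TZVP, 24.4 kcal/mol at M06-2X/def2-TZVP, 21.5 kcal/mol at ωB97X-D/6-311+G(d,p) and 25.8 kcal/mol at ωB97M-V/def2-TZVP. I compare one method at a time with the geometry's own level. I begin with the same functional: set against B3LYP-D3(BJ)/def2-SVP, B3LYP-D3(BJ)/def2-TZVP//B3LYP-D3(BJ)/def2-SVP raises the barrier, counted from the reactant at its lowest located minimum, by 5.4 kcal/mol; both barriers are in electronic energy in the gas phase. The second comparison comes next: set against B3LYP-D3(BJ)/def2-SVP, M06-2X/def2-TZVP//B3LYP-D3(BJ)/def2-SVP raises the barrier, counted from the reactant at its lowest located minimum, by 8.1 kcal/mol; both barriers are in electronic energy in the gas phase. The third comparison closes the round: set against B3LYP-D3(BJ)/def2-SVP, ωB97X-D/6-311+G(d,p)//B3LYP-D3(BJ)/def2-SVP raises the barrier, counted from the reactant at its lowest located minimum, by 5.2 kcal/mol; both barriers are in electronic energy in the gas phase.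

Where does the step lead? I follow the path to its end. The path closes with a 6.6 kcal/mol reaction energy at ωB97M-V/def2-TZVP//B3LYP-D3(BJ)/def2-SVP in the gas phase, in electronic energy, between the minima at the two ends of the path. The calculation also has a -3.3 kcal/mol reaction energy at B3LYP-D3(BJ)/def2-SVP in the gas phase, in electronic energy, between the minima at the two ends of the path. The separate molecules show a 15.5 kcal/mol reaction energy at ωB97M-V/def2-TZVP//B3LYP-D3(BJ)/def2-SVP in the gas phase, in electronic energy, between the separate, relaxed molecules of the two sides. The blind forecast of 6.0 kcal/mol for the reaction energy in electronic energy between the separate, relaxed molecules of the two sides at ωB97M-V/def2-TZVP//B3LYP-D3(BJ)/def2-SVP in the gas phase lies 9.5 kcal/mol under the calculated value.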